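Start with the drawing of the chloro member: `CO[C:9](=O)[CH-:1][N+:4](C)(C)[CH2:2][C:6](Cl)=[CH2:3]>>CO[C:9](=O)[C@H:1]([CH2:3][C:6](Cl)=[CH2:2])[N:4](C)C`. The fluoro member is the same drawing with fluorine in place of chlorine: `CO[C:9](=O)[CH-:1][N+:4](C)(C)[CH2:2][C:6](F)=[CH2:3]>>CO[C:9](=O)[C@H:1]([CH2:3][C:6](F)=[CH2:2])[N:4](C)C`. On the left, the negatively charged carbon C1 carries the ester group and is bonded to the positive nitrogen N4. That nitrogen also holds two methyl groups and the allyl arm. Along the arm, C2 is the methylene on nitrogen, C6 carries the halogen, and C3 is the methylene end of the double bond. As drawn, C3-C1 forms and C2-N4 breaks. C3-C6 drops to a single bond and C6-C2 rises to a double bond. The one change is the halogen on C6. That carbon makes and breaks no bond as drawn, but it sits right beside C2 and C3, the two carbons that change partners.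

From these structures the forecaster expected the halogen to act through its electronic influence on the allyl fragment. It reasoned that this fragment would accept electron density from C1 at the transition state. The forecaster thought chlorine would support a partly anionic fragment well because it is polarizable and only a weak pi donor. The forecaster argued that fluorine would stabilise the localized alkene of the reactant through pi donation. The forecaster concluded that the chloro member would have the lower barrier, and it judged how wide the gap would be.

The setting, unless another is named: electronic energy, ωB97M-V/def2-TZVP//B3LYP-D3(BJ)/def2-SVP, the gas phase, with a barrier measured from the reactant at its lowest located minimum. The blind forecast that the chloro member would have the lower barrier holds: the barrier in electronic energy above the reactant at its lowest located minimum at ωB97M-V/def2-TZVP//B3LYP-D3(BJ)/def2-SVP in the gas phase for the fluoro member, 16.9 kcal/mol, is higher than that for the chloro member, 15.8 kcal/mol. On the size of the gap, the blind forecast of 1.5 kcal/mol for the gap by which the chloro member would lie below the other, both barriers taken in electronic energy above the reactant at its lowest located minimum at ωB97M-V/def2-TZVP//B3LYP-D3(BJ)/def2-SVP in the gas phase, came out 0.4 kcal/mol too large, which counts as a hit. Between the two members, the barrier in electronic energy above the reactant at its lowest located minimum at ωB97M-V/def2-TZVP//B3LYP-D3(BJ)/def2-SVP in the gas phase of the chloro member lies 1.1 kcal/mol below that of the fluoro member.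

Now for the transition states. Bond orders are Wiberg bond orders in the IAO basis, at B3LYP-D3(BJ)/def2-SVP. The halogen stands one bond away from C3. The bond to ask about is the new one. For that forming bond, C3-C1 at the transition state of the fluoro member, 3.05 Å, is longer than that bond at the transition state of the chloro member, 2.96 Å. On the breaking side, the optimised structures have C3-C1 at 3.05 Å and C2-N4 at 1.88 Å at the transition state of the fluoro member and C3-C1 at 2.96 Å and C2-N4 at 1.86 Å at the transition state of the chloro member. For the breaking bond and the progress of both bonds, the two members are about the same in the C2-N4 distance, the share of its change in bond order that C3-C1 has made and the share of its change in bond order that C2-N4 has made, all at the transition state. Inside each member, C2-N4 is further along than C3-C1 at the transition state of the fluoro member, and C2-N4 is further along than C3-C1 at the transition state of the chloro member. Placed along the path, the transition state is early in both members. Looking at the end of the step, the reaction energy in electronic energy between the reactant and the product, each at its lowest located minimum at ωB97M-V/def2-TZVP//B3LYP-D3(BJ)/def2-SVP in the gas phase for the fluoro member, -38.2 kcal/mol, and that for the chloro member, -38.6 kcal/mol, are about the same.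

Does the barrier go along with the C3-C1 distance at the transition state?

In this pair the lower barrier in electronic energy above the reactant at its lowest located minimum at ωB97M-V/def2-TZVP//B3LYP-D3(BJ)/def2-SVP in the gas phase goes with the shorter C3-C1 distance at the transition state.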